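Student: How high does the barrier come out for breaking this enamine aldehyde into two pieces, and what does the transition state look like?

Let us begin with what a forecaster could see and what was hidden. Visible were the drawn structures, the list of bonds that change, and the method and medium. Hidden was every number of the calculation. The reactant is `C/[C:8](=[C:6](\N)[CH:5]=O)[CH2:1]N`. Its double bond joins C8 and C6. C8 bears a methyl group and the methylene carbon C1, which carries an amino group. C6 bears an amino group and the formyl carbon C5. The products are `N[CH2:1][CH:5]=O` and `C[C:8]#[C:6]N`. To get there, C1-C5 forms, C1-C8 breaks and C6-C5 breaks. The two arms leave joined to each other, and C8 and C6 stay behind as the two carbons of an alkyne. The reacting atoms C1, C8, C6 and C5 close a ring of four atoms at the transition state.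

From this alone the forecaster reasoned toward a barrier. It reasoned that a cyclic array of four centres would be electronically awkward. The forecaster thought that no ionic leaving group and no polar opening would be there to ease it. It expected the amino and methyl groups to lend only mild support to the growing triple bond. The forecaster argued that two sigma bonds would have to be given up against one new sigma bond and one new pi bond, and it expected an energy-rich alkyne product. On that reasoning it guessed a very large barrier.

For the place of the transition state, the forecaster assumed a costly step in which the product-side bonding would have to be developed before the breaking bonds could let go, so it expected a late transition state. Both breaking bonds should then be stretched well beyond ordinary single bonds. The forecaster expected C1-C8 to be the longer of the two, because it thought that C5 would stay partly attached through conjugation with the alkene while C1 would be only a saturated arm.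

Now to the optimised structures, geometry first. The arm on C8 starts with C1-C8 measuring 1.51 Å at the reactant end of the path, and the saddle point has C1-C8 measuring 2.29 Å at the transition state. For this bond, the forecast of 2.15 Å for C1-C8 came out 0.14 Å too short, which counts as a hit. The formyl arm comes next. It starts with C6-C5 measuring 1.48 Å at the reactant end of the path, and the saddle point shows C6-C5 measuring 1.54 Å at the transition state. The forecast of 2.05 Å for C6-C5 came out 0.51 Å too long. The new bond appears with C1-C5 measuring 1.87 Å, on its way to C1-C5 measuring 1.51 Å at the product end of the path. The saddle point carries a single imaginary frequency of 698i cm-1, and C1-C5 makes up 67% of the stretching of the three forming and breaking bonds in the imaginary mode.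

How far has each bond come in electronic terms? A convention is needed here: the charges are IAO charges and the bond orders are of Wiberg's kind, in the IAO basis, at B3LYP-D3(BJ)/def2-SVP. By that count, C1-C8 has made 74% of its change in bond order at the transition state, while C6-C5 has made 21% of its change in bond order. For the new bond, C1-C5 has made 58% of its change in bond order. Across the set, on average the three forming and breaking bonds stand at 51% of their change in bond order. On the place of the saddle point along the path, the blind forecast that the transition state would be late does not hold: the transition state is central.

That leaves the energy. A word on bookkeeping: energies are given in electronic energy at M06-2X/def2-TZVP//B3LYP-D3(BJ)/def2-SVP in the gas phase, unless something else is named, and a barrier is counted from the minimum at the reactant end of the path. The fragmentation has a 32.5 kcal/mol reaction energy in electronic energy between the minima at the two ends of the path at M06-2X/def2-TZVP//B3LYP-D3(BJ)/def2-SVP in the gas phase. The geometry method itself yields a 95.8 kcal/mol barrier in electronic energy above the minimum at the reactant end of the path at B3LYP-D3(BJ)/def2-SVP in the gas phase. A second functional on the same structures returns a 97.0 kcal/mol barrier in electronic energy above the minimum at the reactant end of the path at ωB97M-V/def2-TZVP//B3LYP-D3(BJ)/def2-SVP in the gas phase. The answer to your question about the height is a 97.2 kcal/mol barrier in electronic energy above the minimum at the reactant end of the path at M06-2X/def2-TZVP//B3LYP-D3(BJ)/def2-SVP in the gas phase. Against that value, the blind forecast of 65.0 kcal/mol for the barrier in electronic energy above the minimum at the reactant end of the path at M06-2X/def2-TZVP//B3LYP-D3(BJ)/def2-SVP in the gas phase came out 32.2 kcal/mol too low.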